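At the reactant end of the path stands `[H]/[O+:3]=[C-:6]/[CH2:1]CC`, with every bond still as drawn. The carbon C6 is written with a formal negative charge and has two neighbours: the oxygen O3, which carries a hydrogen and a formal positive charge, and the carbon C1. C1 in turn holds an ethyl group and the hydrogen H1. The product is `CC/[CH:1]=[CH:6]/[OH:3]`, an enol in which the former H1 stands on C6 and O3 is an ordinary hydroxyl oxygen. Reading one drawing against the other gives the list of changes. C1-H1 breaks, and C6-H1 forms. C6-C1 rises to a double bond, and C6-O3 drops to a single bond. The hydrogen therefore moves from one carbon to its direct neighbour, and the atoms C1, C6 and H1 make up a three-membered ring at the transition state, while C6-O3 lies outside that ring. Three questions are open. How high is the barrier for such a shift between adjacent carbons? Where on the path does the transition state lie? And where does H1 stand between its two carbons at successive points of the path?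

Two conventions come in ahead of the numbers. For the energies, the level is B3LYP-D3(BJ)/def2-SVP in the gas phase and the energies are given in electronic energy, unless something else is named; a barrier is counted from the minimum at the reactant end of the path. For the bonding, bond orders are Wiberg bond orders in the IAO basis and charges are IAO charges.

The thing to look at near the start of the stretch is the position of H1 relative to C1 and C6. In the calculation, 10% into the stretch of the path in which the bonds change, the electronic energy at B3LYP-D3(BJ)/def2-SVP in the gas phase stands at 6.3 kcal/mol above the minimum at the reactant end of the path; C6-H1 is 1.74 Å long (bond order 0.10), C1-H1 is 1.13 Å long (0.82).

Next comes the top of the profile, where the same two distances are the ones to read. There, 56% into that stretch the energy stands at 21.1 kcal/mol; C6-H1 is 1.29 Å long (bond order 0.51), C1-H1 is 1.37 Å long (0.41). As for its place on the path, the transition state comes at 56% of the stretch of the path in which the bonds change, and judged by how far the bond changes have come, the transition state is central.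

The exchange of partners at H1 can also be located bond by bond. For the new bond, C6-H1 reaches half of its change at 55% of the stretch of the path in which the bonds change. For the old one, C1-H1 reaches half of its change at 53% of that stretch. On the form of the profile as a whole, the path has a single stage.

Beyond the saddle point the object of interest is again H1 and its two carbons, now on the product side. The computed path shows that 75% into the stretch of the path in which the bonds change, the electronic energy at B3LYP-D3(BJ)/def2-SVP in the gas phase stands at 14.4 kcal/mol above the minimum at the reactant end of the path; C6-H1 is 1.20 Å long (bond order 0.75), C1-H1 is 1.56 Å long (0.18).

What remains is the height of the climb itself. The hydrogen shift has a 21.1 kcal/mol barrier in electronic energy above the minimum at the reactant end of the path at B3LYP-D3(BJ)/def2-SVP in the gas phase. A single-point energy on the same geometries yields a 21.6 kcal/mol barrier in electronic energy above the minimum at the reactant end of the path at ωB97M-V/def2-TZVP//B3LYP-D3(BJ)/def2-SVP in the gas phase.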